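Student: When somebody quotes "the barrier" for this azide addition, which number do they mean?

Tutor: Look at the structures before any number. In `CC[N:9]=[N+:6]=[N-:4]` the nitrogen N9 bears the ethyl group, N6 is the middle nitrogen with the formal positive charge, and N4 is the free end with the formal negative charge. In `C[C:2]([N+](=O)[O-])=[CH2:8]` the carbon C2 bears a methyl group and a nitro group, while C8 is a plain methylene end. N9-C8 forms and N4-C2 forms. That closes the ring of `CC[N:9]1[N:6]=[N:4][C@@:2](C)([N+](=O)[O-])[CH2:8]1`, in which C2 has four different neighbours. C8-C2 drops to a single bond, and so does N9-N6. The reacting atoms make a ring of five atoms at the saddle point.

The forecaster reasoned that the nitro group would pull down the empty orbital of the alkene, so that the azide could donate into it and the climb should be eased. It thought that bending the azide, the methyl group on C2 and the lost conjugation of the nitro group would each cost something. For the reaction energy the forecaster argued that trading two pi bonds for two sigma bonds should release energy, but that the lost conjugation would limit the release.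

Now a convention is needed: unless something else is named, an energy here is an electronic energy at ωB97M-V/def2-TZVP on geometries from B3LYP-D3(BJ)/def2-SVP in the gas phase, and a barrier is counted from the separated molecules. With that settled, the calculation finds a barrier of 14.5 kcal/mol in electronic energy above the separated molecules at ωB97M-V/def2-TZVP//B3LYP-D3(BJ)/def2-SVP in the gas phase. On the height of the climb, the blind forecast of 19.0 kcal/mol for the barrier in electronic energy above the separated molecules at ωB97M-V/def2-TZVP//B3LYP-D3(BJ)/def2-SVP in the gas phase was 4.5 kcal/mol too high. Across the whole step there is a reaction energy in electronic energy between the separate, relaxed molecules of the two sides at ωB97M-V/def2-TZVP//B3LYP-D3(BJ)/def2-SVP in the gas phase that comes to -30.8 kcal/mol. The blind forecast of -28.0 kcal/mol for the reaction energy in electronic energy between the separate, relaxed molecules of the two sides at ωB97M-V/def2-TZVP//B3LYP-D3(BJ)/def2-SVP in the gas phase was 2.8 kcal/mol too high.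

That is one answer to your question. Others come from changing the kind of energy. As a start, going from electronic energy to electronic energy with zero-point energy at B3LYP-D3(BJ)/def2-SVP in the gas phase raises the barrier, counted from the separated molecules, by 1.2 kcal/mol. One rung on, going from electronic energy to enthalpy at B3LYP-D3(BJ)/def2-SVP in the gas phase moves the barrier, counted from the separated molecules, by 0.6 kcal/mol, which counts as about the same. The free energy of activation is the free energy of the saddle point minus that of the chosen starting point, with the thermal and entropy terms of all the motions counted in. For this step, going from electronic energy to free energy (harmonic, 1 atm) at B3LYP-D3(BJ)/def2-SVP in the gas phase raises the barrier, counted from the separated molecules, by 14.6 kcal/mol. With the low modes treated separately, the same saddle point carries a barrier of 29.1 kcal/mol in free energy (low modes after Grimme, 1 atm) above the separated molecules at ωB97M-V/def2-TZVP//B3LYP-D3(BJ)/def2-SVP in the gas phase. Changing the standard state leaves a barrier of 27.2 kcal/mol in free energy (low modes after Grimme, 1 M) above the separated molecules at ωB97M-V/def2-TZVP//B3LYP-D3(BJ)/def2-SVP in the gas phase.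

The remaining choice is where the count begins. The two partners can form a complex, and from there the saddle point stands at a barrier of 19.6 kcal/mol in electronic energy above the complex of the two partners at ωB97M-V/def2-TZVP//B3LYP-D3(BJ)/def2-SVP in the gas phase. The same starting point in free energy yields a barrier of 21.7 kcal/mol in free energy (low modes after Grimme, 1 atm) above the complex of the two partners at ωB97M-V/def2-TZVP//B3LYP-D3(BJ)/def2-SVP in the gas phase. At the level of the geometries, counted from the complex of the two partners the barrier in electronic energy at B3LYP-D3(BJ)/def2-SVP in the gas phase is 8.6 kcal/mol higher than counted from the separated molecules. The depth of the complex is no sharp number here: in a double-zeta basis close partners borrow each other's basis functions, and that lowers both the complex and the transition state by a few kcal/mol against the separated molecules.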